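`Clc1ccc(/[CH:6]=[S+:1]/[O-:7])cc1.C[C:5]#[C:3]C(F)F`

Student: Can you walk me through how this sulfine and this alkyne react?

Tutor: Let us begin with the ring of atoms in which the bonds change. It has five members: C6, S1 and O7 from one partner, C3 and C5 from the other. Here is the step as drawn: `Clc1ccc(/[CH:6]=[S+:1]/[O-:7])cc1.C[C:5]#[C:3]C(F)F>>C[C:5]1=[C:3](C(F)F)[O:7][S:1][C@H:6]1c1ccc(Cl)cc1`. The step drawn here, read from left to right, is a 1,3-dipolar cycloaddition of a sulfine (a thiocarbonyl oxide) to an alkyne.

Take the left side one partner at a time. In `[O-:7]/[S+:1]=[CH:6]/c1ccc(Cl)cc1`, C6 carries one hydrogen and a para-chlorophenyl ring, and it is doubly bonded to S1. S1 holds the formal positive charge, and O7, attached to S1, holds the formal negative one. The chlorine stands on the benzene ring, para to C6, outside the five atoms. In `C[C:5]#[C:3]C(F)F`, C5 bears a methyl group and C3 bears a difluoromethyl group, and C5-C3 is the triple bond between them. The two fluorines sit on the carbon attached to C3, also outside the five atoms.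

Now the right side. The ring of `C[C:5]1=[C:3](C(F)F)[O:7][S:1][C@H:6]1c1ccc(Cl)cc1` runs from C6 to C5, on to C3, then O7, then S1, and back to C6. Neither formal charge is drawn there any more. Two bonds form: C6-C5 joins the partners at carbon, and O7-C3 joins them at oxygen. C6-S1 drops to a single bond. C5-C3 is drawn double in the ring, with the methyl group still on C5 and the difluoromethyl group still on C3.

Let us follow the path from the reactant end to the product end, with two conventions in hand. Unless something else is named, an energy here is an electronic energy at B3LYP-D3(BJ)/def2-SVP in the gas phase, and a barrier is counted from the complex of the two partners. Also, the bond orders are of Wiberg's kind, in the IAO basis.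

Where on the path does the transition state lie? The transition state lies at 40% of the stretch of the path in which the bonds change.

Look at the forming bonds, C6-C5 and O7-C3. 40% into the stretch of the path in which the bonds change, the electronic energy at B3LYP-D3(BJ)/def2-SVP in the gas phase stands at 17.5 kcal/mol above the complex of the two partners; C6-C5 is 2.26 Å long (bond order 0.31), O7-C3 is 2.08 Å long (0.31).

How high is the barrier? The climb comes to a barrier of 17.5 kcal/mol in electronic energy above the complex of the two partners at B3LYP-D3(BJ)/def2-SVP in the gas phase. Beside it stands a barrier of 24.9 kcal/mol in electronic energy above the complex of the two partners at ωB97M-V/def2-TZVP//B3LYP-D3(BJ)/def2-SVP in the gas phase.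

How far have the two forming bonds come at the transition state, measured by bond order? The two forming bonds have made 30% of their change in bond order at the transition state, on average: by that measure (under 40% early, over 60% late) it is early; where it lies on the way, in per cent of the stretch, is another measure. The path runs in one stage.

Look again at C5 and C6, and at O7 and C3. 77% into the stretch of the path in which the bonds change, the electronic energy at B3LYP-D3(BJ)/def2-SVP in the gas phase stands at 10.7 kcal/mol below the complex of the two partners; C6-C5 is 1.82 Å long (bond order 0.82), O7-C3 is 1.63 Å long (0.83).

The point at 77% of that stretch is not the path's end: its energy stands 41.6 kcal/mol above the minimum at the product end of the path. The calculation gives a reaction energy in electronic energy between the minima at the two ends of the path at B3LYP-D3(BJ)/def2-SVP in the gas phase that comes to -52.3 kcal/mol. The def2-SVP basis is too small for the bonds of oxidised sulfur. With the geometries unchanged, a better level, ωB97M-V/def2-TZVP, gives this step a reaction energy of -45.0 kcal/mol.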